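`CCOC(=O)/[CH:4]=[CH:5]/[CH:1]=[CH:7]/COC[CH:2]=[CH2:6]`

Two bonds to make, C7-C2 and C4-C6, in this reaction: `CCOC(=O)/[CH:4]=[CH:5]/[CH:1]=[CH:7]/COC[CH:2]=[CH2:6]>>CCOC(=O)[C@@H:4]1[CH2:6][C@H:2]2COC[C@@H:7]2[CH:1]=[CH:5]1`. The step drawn here, read from left to right, is an intramolecular Diels-Alder reaction.

Note for later: nothing breaks outright here, and the rest is bookkeeping of double bonds. C1-C5 rises to a double bond. C7-C1, C5-C4 and C2-C6 each drop to a single bond.

Reading the reactant from the ester end: the carbonyl carbon of the ethyl ester hangs directly on C4. C4 is double-bonded to C5, C5 is singly bonded to C1, and C1 is double-bonded to C7. Those four carbons, in the order C4, C5, C1, C7, are the diene. The alkene at the other end of the molecule is C2 double-bonded to C6, with C6 as its terminal methylene. A tether of three atoms links C7 to C2 in the reactant: a methylene, the ether oxygen, a second methylene. Diene and alkene therefore belong to one molecule.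

Now a tally of what each reacting carbon carries as drawn. C4 has the ester group and one hydrogen. C5 and C1, the inner diene carbons, have one hydrogen each. C7 has one hydrogen and the first tether methylene. C2 has one hydrogen and the second tether methylene. C6 has two hydrogens and no substituent. The ether oxygen stands one methylene away from C7 on one side and one methylene away from C2 on the other.

The product is bicyclic. Its six-membered carbocycle runs C4, C6, C2, C7, C1, C5 and holds one double bond, between C1 and C5. Its five-membered ring contains C7, C2, the two tether methylenes and the oxygen, and the two rings share C7-C2. C6 is now a ring methylene between C4 and C2. The ester group stays on C4, and the product is drawn with defined stereochemistry at C4, C2 and C7.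

How far a bond has come means the share that it has made of its change in Wiberg bond order between the path's two ends; energies are electronic, at B3LYP-D3(BJ)/def2-SVP, in the gas phase, counted from the minimum at the reactant end of the path. The barrier comes to 16.3 kcal/mol, the reaction energy to -32.9 kcal/mol. The saddle point has C7-C2 at 2.14 Å (bond order 0.37) and C4-C6 at 2.33 Å (bond order 0.33). There the two forming bonds have come 36% of their way on the mean; in its class, 166 steps computed alike, the median is 35% and eight of ten lie between 33% and 38%: this step lies inside that span. These steps split at their median reaction energy, -36.3 kcal/mol: the more downhill half has its saddle points at a median of 34%, the other half at 37%: in this class the bonds have come less far at the saddle points of the more downhill steps; this step is of the less downhill half. Its class beside two others computed alike, in the order of their median reaction energies; each gives that median and the median of how far the bonds have come at the saddle points: this step's own class, 166 steps: -36.3 kcal/mol, 35%; 165 steps of the kind a hetero-Diels-Alder reaction of a heterodiene with an alkene: -29.0 kcal/mol, 35%; 143 steps of the kind a [2+2] cycloreversion of a beta-lactone to a ketene and a carbonyl compound: +25.4 kcal/mol, 62%. A next step of this step's class has 3 points to allow for around the class's median: eight of ten or more of its steps keep within that; less far the more downhill that next step is.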